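Bonds to make and break in `c1cc([C:5](COC/[CH:4]=[CH:6]/[CH:2]=[CH2:8])=[CH2:3])ccn1>>c1cc([C@@:5]23COC[C@@H:4]2[CH:6]=[CH:2][CH2:8][CH2:3]3)ccn1`: C8-C3 forms, C4-C5 forms, C3-C5 drops to a single bond, C6-C4 drops to a single bond, C8-C2 drops to a single bond, and C2-C6 rises to a double bond. Nothing leaves, so reactant and product are isomers. Reading the reactant, for later me: the four carbons C4, C6, C2 and C8 are a diene, drawn with a double bond at each end and a single bond in the middle. C8 is a terminal methylene. C4 carries the chain that runs through a methylene, the ether oxygen and a second methylene to C5. C5 is the inner carbon of the alkene and C3 is its terminal methylene. C5 also carries the pyridine ring, attached at the carbon opposite the ring nitrogen. So diene and alkene belong to one molecule, joined by a tether of three atoms, and this is an intramolecular Diels-Alder step: the diene ends C4 and C8 each take one alkene carbon.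

Now the product, ring by ring. C4, C6, C2, C8, C3 and C5 make up a six-membered carbocycle. C5, a methylene, the oxygen, a methylene and C4 make up a five-membered ring. The two rings share the new bond C4-C5. The six-membered ring keeps one double bond, C2-C6. C8 and C3 are now neighbouring ring methylenes. C4 keeps its hydrogen, C5 has four carbon neighbours, and both are stereocentres as drawn. The pyridine ring and the ether oxygen are drawn the same on both sides. The transition state of this step has the cis shape.

Each number in a solvent rests on single points at the gas-phase geometries, in electronic energy at B3LYP-D3(BJ)/def2-SVP, and is set against the gas phase; the barrier is counted from the minimum at the reactant end of the path; up to 0.5 kcal/mol counts as about the same. For the closure of both rings, the calculation finds a barrier of 17.3 kcal/mol in the gas phase. With the conductor-like model, acetonitrile leaves the barrier unchanged to the tenth of a kcal/mol; toluene raises it by 0.1 kcal/mol: both count as about the same as in the gas phase. With SMD, acetonitrile lowers the barrier by 0.4 kcal/mol; toluene lowers it by 0.5 kcal/mol: both count as about the same as in the gas phase. Between the conductor-like model and SMD the barrier differs most for toluene: by 0.6 kcal/mol, SMD's being the lower. Charges are IAO charges. The labelled atoms are the four diene carbons C4, C6, C2 and C8 and the two alkene carbons C5 and C3; at them C8-C3 and C4-C5 form, C3-C5, C6-C4 and C8-C2 drop to single bonds, and C2-C6 rises to a double bond. Signs aside, the labelled atoms bear about as much charge at the transition state as at the reactant end of the path. Of every 100 steps computed alike whose labelled atoms bear about as much charge, signs aside, at the transition state, acetonitrile in the conductor-like model lowers the barrier in 46, leaves it about the same in 36 and raises it in 18: this step is one of the 36 with about the same barrier; in SMD acetonitrile leaves this step's barrier about the same.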